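`CCC(=O)[C:3]1=[CH:6][C@@H:9](C)[N:2]=[N:8][CH2:1]1`

A propanoyl group on C3 and a methyl group on C9 are the two substituents of the ring in `CCC(=O)[C:3]1=[CH:6][C@@H:9](C)[N:2]=[N:8][CH2:1]1>>CCC(=O)[C:3](/[CH:6]=[CH:9]/C)=[CH2:1].[N:2]#[N:8]`. As drawn, from left to right, this step is a retro-Diels-Alder loss of dinitrogen from a 3,6-dihydropyridazine to a diene. The reactant `CCC(=O)[C:3]1=[CH:6][C@@H:9](C)[N:2]=[N:8][CH2:1]1` is a ring of six atoms, closed in the sequence C1, C3, C6, C9, N2, N8. The nitrogen atoms N2 and N8 are joined by a double bond, and the ring's other double bond joins C3 and C6. Each nitrogen atom has one carbon neighbour in the ring: N2 is bonded to C9, and N8 to C1. C1 is a methylene carbon with two hydrogens, lying between N8 and C3. C9 lies between N2 and C6; it bears one hydrogen and the methyl group and is the one stereocentre of the molecule. C6 bears one hydrogen. C3 bears no hydrogen: its neighbours are C1, C6 and the carbonyl carbon of the propanoyl group, and the ketone therefore stands directly on the ring's carbon-carbon double bond. The bonds of the propanoyl group and of the methyl group are absent from those that change. Two bonds break, C9-N2 and C1-N8, and the ring opens. N8-N2 rises to a triple bond, and the two nitrogen atoms leave as dinitrogen, `N#N`. C9-C6 rises to a double bond, C3-C1 rises to a double bond, and C6-C3 drops to a single bond. The organic product `[CH2:1]=[C:3](/[CH:6]=[CH:9]/C)C(=O)CC` is an open-chain diene: C3 now bears a terminal methylene group, C1, beside the propanoyl group, and the methyl group on C9 stands trans to C3 across the new alkene as drawn. Electronic energies in the gas phase, barriers from the reactant at its lowest located minimum; both levels on geometries from B3LYP-D3(BJ)/def2-SVP. Between B3LYP/def2-SVP and B3LYP-D3(BJ)/def2-SVP this step's barrier moves by +0.5 kcal/mol: from 7.4 kcal/mol to 7.9 kcal/mol. In its class, 326 steps computed alike, the same change comes to -0.2 kcal/mol in the median and to between -0.8 kcal/mol and +0.4 kcal/mol in eight of ten: this step lies over the upper end of that span. The class's median move, -0.2 kcal/mol, is small: what counts on a next step of this class computed alike is the allowance: the barrier at B3LYP/def2-SVP with the median added came within 0.6 kcal/mol of the barrier at B3LYP-D3(BJ)/def2-SVP in eight of ten or more of these steps. Tried on this step: 7.2 kcal/mol expected, 7.9 kcal/mol found at B3LYP-D3(BJ)/def2-SVP: off by 0.7 kcal/mol, outside the allowance.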